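At the saddle point of this step, are the two new bonds equally short? The step as drawn is `C1[C@H](N(C2CCN(CC2)S(=O)(c2ccccc2)=O)CCC1)C[C:3]#[CH:2].[N-:7]=[N+:6]=[N:9]Cc1ccc(cc1)F>>[c:3]1([cH:2][n:7][n:6][n:9]1Cc1ccc(cc1)F)C[C@@H]1CCCCN1C1CCN(S(=O)(=O)c2ccccc2)CC1`. This is a cycloaddition of an azide to a terminal alkyne that gives the 1,5-triazole.

What must change? Two bonds form, C2-N7 and C3-N9. In the reactants C2-C3 is drawn as a triple bond, while N9-N6 and N6-N7 are drawn as double bonds. What sits on the reacting atoms? C2 carries a single hydrogen, and N7 is the bare terminal nitrogen of the azide, with N6 in the centre. C3 carries the methylene group that ties the alkyne to the saturated nitrogen ring of the substrate, and N9 carries the methylene group of the fluorobenzyl unit. So one new bond joins the two unsubstituted ends, and the other joins the two substituted ones.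

That leaves several things to be known. Does C3-N9 come as close at the saddle point as C2-N7? Does the bonding in the two new contacts differ as their distances do? How much of the triple and double bonds remains there? How high is the climb, and where does the step end? The source of geometries and energies is a neural network potential named OrbMol v2. The potential imitates ωB97M-V/def2-TZVPD. Geometries and energies both include a correction from a small network taught on related steps at the potential's target DFT level.

The distances come first. C3-N9 at the saddle, 2.18 Å, is longer than C2-N7, 2.10 Å. For scale, the same atom pairs show C2-N7 at 1.36 Å at the product end of the path and a C3-N9 distance of 1.35 Å at the product end of the path.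

Distance alone leaves the amount of bonding open. GFN2-xTB supplied charges and Wiberg bond orders. The two new contacts stand at C2-N7 with a bond order of 0.30 at the saddle point and C3-N9 with a bond order of 0.23. For the triple bond and the two double bonds, the calculation shows C2-C3 with a bond order of 2.57, N9-N6 with a bond order of 1.48 and N6-N7 with a bond order of 2.02.

One question concerns the height of the climb. The measure is gas-phase electronic energy, from the partners' complex. The climb comes out as a barrier of 24.8 kcal/mol. Where does the step end? This step carries an energy change of -71.4 kcal/mol, between the minima at either end. Only one starting arrangement and conformer of the partners was followed.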